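The forecaster saw the two drawn structures, the list of bonds that change, and the method to be applied; it saw no energy, no length and no bond order. The reactant is `[H]/N=C(/N=C\C)ON`, written with labels as `[H]/N=C(ON)/[N:7]=[CH:3]\C`. Its carbon C3 carries a methyl group and the hydrogen H3 and is drawn with a double bond to the nitrogen N7. N7 in turn is attached to a carbon that bears an imino group and an aminooxy group. In the product `[H]/N=C(ON)/[NH+:7]=[C-:3]\C` the former H3 sits on N7, which now has a formal positive charge, and C3 has a formal negative charge. The bond C3-H3 breaks and the bond N7-H3 forms, and no second molecule takes part. The three reacting atoms C3, H3 and N7 therefore make up a ring of three atoms at the transition state.

From these structures the forecaster reasoned that the hydrogen would have to bridge both atoms at once on its way across. It argued that the migrating hydrogen would give up a strong bond to carbon while the new bond to nitrogen was only partly made. The forecaster thought that the double bond between the two atoms would be disturbed in the bridged arrangement, and it reasoned that a shift of this kind would be among the costly hydrogen migrations. The forecaster judged that the methyl group would offer no stabilisation to a negative carbon. It thought that the other nitrogen and oxygen substituents could spread some of the positive charge, but it reasoned that this would not make up for the separation of charge. The product was therefore expected to lie high in energy. The transition state was expected to look like that product, with the bond to carbon stretched and the bond to nitrogen close to its final length. The forecaster assumed that the return from the product would cost something of its own, so the barrier should stand above the product by that margin.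

The geometry comes before the energies. At the start of the path the optimised reactant has a C3-H3 distance of 1.10 Å at the reactant end of the path. The saddle point is identified by a single imaginary frequency of 2015i cm-1, and in it the breaking bond shows a C3-H3 distance of 1.34 Å at the transition state. On this length, the forecast of 1.40 Å for C3-H3 is 0.06 Å longer than the calculated value and counts as a hit. The forming bond is the next to ask about. The optimised saddle point has an N7-H3 distance of 1.18 Å. The forecast of 1.25 Å for N7-H3 is 0.07 Å longer than the calculated value and counts as a hit. For reference, the finished bond reaches an N7-H3 distance of 1.02 Å at the product end of the path.

How far each bond has changed is a question of bond orders, and a convention is needed for them: bond orders are Wiberg bond orders in the IAO basis and charges are IAO charges, at B3LYP-D3(BJ)/def2-SVP. The bridging hydrogen is tied to both neighbours, with a bond order of 0.45 for N7-H3 at the transition state and a bond order of 0.40 for C3-H3. Between the two heavy atoms the calculation finds a bond order of 1.75 for C3-N7. Expressed as progress, N7-H3 stands at 51% of its change in bond order, and C3-H3 stands at 58% of its change in bond order. The average is stated too: on average the two forming and breaking bonds stand at 54% of their change in bond order. The motion across the saddle point can be divided between the two bonds: of the stretching of the two forming and breaking bonds in the imaginary mode, N7-H3 makes up 49%. As to the course of the whole path, along the path the bonds change in one stage. Regarding the place of the saddle point along that path, the blind forecast that the transition state would be late does not hold: this is a central transition state.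

The charges describe the hydrogen in flight. H3 goes from a charge of 0.13 e on H3 at the reactant end of the path to a charge of 0.35 e on H3 at the transition state. For the carbon that it leaves, the values are a charge of 0.09 e on C3 at the reactant end of the path and a charge of -0.10 e on C3 at the transition state.

The energies remain, and their convention stands in front of them: what follows is electronic energy at ωB97M-V/def2-TZVP on geometries from B3LYP-D3(BJ)/def2-SVP in the gas phase wherever nothing else is named, with each barrier counted from the minimum at the reactant end of the path. The product minimum is reached with a reaction energy of 37.2 kcal/mol in electronic energy between the minima at the two ends of the path at ωB97M-V/def2-TZVP//B3LYP-D3(BJ)/def2-SVP in the gas phase. The height of the saddle point was evaluated with three functionals on one geometry. One of them yields a barrier in electronic energy above the minimum at the reactant end of the path at B3LYP-D3(BJ)/def2-SVP in the gas phase that comes to 82.8 kcal/mol. A second yields a barrier in electronic energy above the minimum at the reactant end of the path at M06-2X/def2-TZVP//B3LYP-D3(BJ)/def2-SVP in the gas phase that comes to 83.4 kcal/mol. The third functional leads to a barrier in electronic energy above the minimum at the reactant end of the path at ωB97M-V/def2-TZVP//B3LYP-D3(BJ)/def2-SVP in the gas phase that comes to 83.1 kcal/mol. Against that value, the blind forecast of 72.0 kcal/mol for the barrier in electronic energy above the minimum at the reactant end of the path at ωB97M-V/def2-TZVP//B3LYP-D3(BJ)/def2-SVP in the gas phase lies 11.1 kcal/mol under the calculated value.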